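A: As drawn, the step is `c12n(nc(-c3oc(cc3)[C@H]([OH:2])C#C)c2cccc1)Cc1ccccc1.c1[n+:1](ccc(c1)N1CCCC1)[C:9](C(C)C)=O.O=C(C)[O-:5]>>c1ccc2n(Cc3ccccc3)nc(-c3oc(cc3)[C@@H](C#C)[O:2][C:9](=O)C(C)C)c2c1.O=C([OH:5])C.c1c[n:1]ccc1N1CCCC1`. O2 carries H2 and stands on a secondary carbon that also bears an ethynyl group and a furan ring. The furan ring carries a benzyl indazole at its other carbon next to the ring oxygen. C9 is the carbonyl carbon of the isobutyryl group, bonded to N1 of a pyridinium ring. That ring has a pyrrolidine on the carbon opposite N1, and N1 bears the formal positive charge. O5 is the negatively charged oxygen of the acetate.

B: Which bonds have to change?

A: O2-C9 forms and H2-O5 forms, while C9-N1 breaks and O2-H2 breaks. What happens here is an acyl transfer from an acyl pyridinium ion to an alcohol, with a carboxylate taking the proton.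

B: What should the saddle point look like from the structures?

A: The forecaster was given the drawings, the bonds that change, the method and the questions, but no number. The forecaster pictured a tetrahedral-like transition state. It reasoned that proton transfer to acetate would produce the real nucleophile. O2 would have to bond substantially before the pyridine could go. O2-C9 should be well formed there, and C9-N1 should be stretched beyond its length in the reactant.

B: And what would set the height of the barrier?

A: The forecaster pictured a tightly bound ion pair in the gas phase. It reasoned that loss of this ion-pair stabilisation would cost energy, and it thought that partial neutralisation through proton transfer would offset this.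

B: What does the optimised saddle point contain?

A: The structure has lengths of 2.04 Å for O2-C9 and 1.13 Å for H2-O5 and 1.53 Å for C9-N1 and 1.31 Å for O2-H2 in the transition state.

B: Take the new bond to the carbonyl carbon.

A: The guess of 1.65 Å for O2-C9 was 0.39 Å too short.

B: And the bond to the ring nitrogen?

A: The guess of 1.85 Å for C9-N1 was 0.32 Å too long.

B: What are the reference distances for the bonds that break?

A: The computation finds C9-N1 measuring 1.48 Å in the path's first minimum, beside O2-H2 at 1.01 Å in the path's first minimum. The new bonds appear as an O2-C9 distance of 1.37 Å at the product end and an H2-O5 distance of 0.98 Å at the product end.

B: What about the bonding itself at the saddle point?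

A: GFN2-xTB supplied the Wiberg bond orders. Around the carbonyl carbon C9 the calculation finds a bond order of 0.29 for O2-C9 at the saddle and a bond order of 0.82 for C9-N1. Around H2 there stand a bond order of 0.29 for O2-H2 and a bond order of 0.54 for H2-O5.

B: How large is the barrier?

A: The origin of both energies and geometries is a neural network potential named OrbMol v2. The potential approximates ωB97M-V/def2-TZVPD. A small network taught on like steps at the potential's target DFT level corrected each electronic energy. Barriers are counted from the reactant-side minimum, as gas-phase electronic energy; at the start of the path the molecules lie together as a single complex. The climb comes out as an activation barrier of 8.3 kcal/mol. The blind forecast of 14.0 kcal/mol for the barrier ended up 5.7 kcal/mol too high. The barrier counts from a single arrangement and conformer of the partners, and a lower one may exist.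

B: And the energy of the whole step?

A: The calculation gives a reaction energy that comes to -13.4 kcal/mol between the two end minima, the products lying together as one complex. Electronic energies include no zero-point energy, while a hydrogen moves in this step. At the end of this path the pyridine has left the carbon; a shallow tetrahedral adduct on the way is not ruled out at the reference level.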